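Which bonds have to be made and broken in `C[c:1]1nc[cH:5][n:6][n:2]1.CO[C:7]#[CH:4]>>CO[c:7]1[c:1](C)nc[cH:5][cH:4]1.[N:6]#[N:2]`, and what stands at the reacting atoms?

The step drawn here, read from left to right, is a Diels-Alder reaction of a triazine or pyridazine with an alkyne in which dinitrogen leaves in the same kinetic step. From the saddle point the path followed at this level leads down to the aromatic ring and dinitrogen and passes the bicyclic adduct's geometry without stopping at a minimum.

C1-C7 and C5-C4 are the two bonds to make; C1-N2 and N6-C5 are the two to break. The left side holds two molecules. One is a triazine, a six-membered ring that runs C1, N2, N6, C5, an unlabelled carbon, an unlabelled nitrogen and back to C1. The other is methoxyacetylene, whose triple bond joins C7 and C4. At the reacting atoms, C1 carries a methyl group, C5 one hydrogen, C7 the methoxy group and C4 one hydrogen; N2 and N6 carry no substituent. The right side also holds two molecules. One is a pyridine with a methoxy and a methyl group, whose six-membered ring runs C7, C1, the unlabelled nitrogen, the unlabelled carbon, C5, C4 and back to C7. Its methyl-bearing C1 and methoxy-bearing C7 are ring neighbours, joined by one new bond, and C5 and C4 are neighbours through the other. C7-C4 stands in this ring as a ring bond of the pyridine. The other product is dinitrogen, made of N2 and N6, which leave the ring with their bond to each other intact and drawn triple.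

Both levels are run on one set of geometries, from B3LYP-D3(BJ)/def2-SVP; electronic energies in the gas phase are used throughout; each reaction energy is taken between the separate, relaxed molecules of the two sides. From B3LYP-D3(BJ)/def2-SVP to ωB97M-V/def2-TZVP this step's reaction energy goes from -106.5 kcal/mol to -108.3 kcal/mol; the shift is -1.8 kcal/mol. In this class, with 156 steps counted, the median shift is -2.1 kcal/mol and eight of ten fall between -3.2 kcal/mol and -1.1 kcal/mol; among those counted, this step lies inside that span. Given a further step of the class, the class's rule gives that step's reaction energy at ωB97M-V/def2-TZVP as the one at B3LYP-D3(BJ)/def2-SVP less 2.1 kcal/mol, give or take 1.1 kcal/mol, that span's farthest reach from its median; what the margin covers is the shift's spread among the counted steps, not the error of either level. Applied to this step, the rule turns -106.5 kcal/mol into -108.6 kcal/mol (less 2.1 kcal/mol), against -108.3 kcal/mol at ωB97M-V/def2-TZVP, a gap of 0.3 kcal/mol, inside the margin.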